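The bonds to be made and broken are named by the drawing `C[Si](C)(C)C/[C:7](=[CH:1]/[C:4](C)=[O:6])[CH3:3]>>C[Si](C)(C)C[C:7](/[CH:1]=[C:4](/C)[OH:6])=[CH2:3]`: H3-O6 forms and H3-C3 breaks.

The step drawn here, read from left to right, is a [1,5] sigmatropic shift of hydrogen from a methyl group, cis to the carbonyl group, to the oxygen of an enone or enal, giving a dienol.

The reactant, `C[Si](C)(C)C/[C:7](=[CH:1]/[C:4](C)=[O:6])[CH3:3]`, is a methyl ketone in which the carbonyl carbon C4 carries the oxygen O6 and is joined to the alkene carbon C1. The double bond of the enone lies between C1 and C7. At C7 stands the methyl carbon C3, and H3 is one of its three hydrogens. The other substituent at C7 is a trimethylsilylmethyl group, in which a methylene carbon lies between silicon and C7. O6 carries no hydrogen on this side of the drawing.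

The product, `C[Si](C)(C)C[C:7](/[CH:1]=[C:4](/C)[OH:6])=[CH2:3]`, is a dienol, with the former H3 on O6 as the hydrogen of a hydroxyl group at C4. C3 appears there as a methylene end that bears two hydrogens and no other substituent. C3-C7 rises to a double bond, and C7-C1 drops to a single bond. C1-C4 rises to a double bond, and C4-O6 drops to a single bond. The carbonyl group of the reactant has no counterpart on the product side, where C4 is an enol carbon that carries a methyl group. Reactant and product are isomers, with the same atoms connected differently.

Energies, geometries and harmonic frequencies alike come from B3LYP-D3(BJ)/def2-SVP, gas phase; the class is one in which one molecule becomes another; the two reaction energies told here are taken between the reactant and the product, each at its lowest located minimum, as the product side's energy less the reactant side's; each species counts as an ideal gas at 1 atm, 298.15 K. The electronic reaction energy of this step, 11.2 kcal/mol, becomes 12.8 kcal/mol in free energy: the correction amounts to +1.6 kcal/mol. +1.3 kcal/mol is the entropy term by itself: with the count of molecules unchanged, translation carries over and rotation nearly so; zero-point energy and thermal enthalpy make up the other +0.3 kcal/mol of the correction. Whatever the class, over 14,077 computed steps in which one molecule becomes another, the largest with 26 non-hydrogen atoms, the median of the corrections is 0.0 kcal/mol and four in five fall between -1.7 kcal/mol and +2.8 kcal/mol; for any such step of a class not counted here the electronic reaction energy stands as the estimate; margin 2.8 kcal/mol. +1.3 kcal/mol is the median correction of 153 counted steps of this one class; four in five of them lie from +0.9 kcal/mol to +1.9 kcal/mol; this step lies inside that range. With the class known, add 1.3 kcal/mol to a further step's electronic reaction energy to get the one in free energy, with a margin of 0.6 kcal/mol (how far that range reaches from its median); neither margin says how accurate a reaction energy is at this level: each measures the spread of the correction. Here the rule by the count of molecules leaves 11.2 kcal/mol as it stands, and the calculation gives 12.8 kcal/mol: a gap of 1.6 kcal/mol, inside that rule's margin of 2.8 kcal/mol. By the class's rule the estimate is 11.2 kcal/mol plus 1.3 kcal/mol, or 12.5 kcal/mol: a gap of 0.3 kcal/mol to the computed 12.8 kcal/mol, inside that rule's margin of 0.6 kcal/mol; of the two the class's rule lands nearer.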